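Before any energy, what do the structures themselves say? The step as drawn is `COC(=O)[N:3]=[N+:9]=[N-:6].FC[C:1]#[CH:2]>>COC(=O)[n:3]1[n:9][n:6][cH:2][c:1]1CF`. N3 carries the ester group, N9 is the middle nitrogen of the azide, and N6 is its terminal nitrogen. On the alkyne, C1 carries the fluoromethyl group and C2 carries a hydrogen. The bonds that have to form are N3-C1 and N6-C2. The product as drawn holds a five-membered ring. In that ring, the nitrogen with the ester group is bonded to the carbon with the fluoromethyl group.

The step drawn here, read from left to right, is a 1,3-dipolar cycloaddition of an azide to an alkyne.

What exactly stands behind a barrier for this step? The saddle point and the minima on both sides were optimised at B3LYP-D3(BJ)/def2-SVP, and every other level is a single point on those geometries. For what comes, unless something else is named, barriers are counted from the separated molecules and given in electronic energy, in the gas phase, at B3LYP-D3(BJ)/def2-SVP. A sceptic has two questions here. How many kcal/mol separate the level of the geometry from each of the others? And what is the barrier at each one?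

The shifts come first, one functional after another and, within each, one basis set after another. To begin, from B3LYP-D3(BJ)/def2-SVP to M06-2X/6-31G(d)//B3LYP-D3(BJ)/def2-SVP the barrier, counted from the separated molecules, rises by 4.1 kcal/mol; both barriers are in electronic energy in the gas phase. Keeping that functional and turning to its second basis set, from B3LYP-D3(BJ)/def2-SVP to M06-2X/6-311+G(d,p)//B3LYP-D3(BJ)/def2-SVP the barrier, counted from the separated molecules, rises by 7.0 kcal/mol; both barriers are in electronic energy in the gas phase. A new functional brings a pair of basis sets of its own: from B3LYP-D3(BJ)/def2-SVP to ωB97X-D/def2-SVP//B3LYP-D3(BJ)/def2-SVP the barrier, counted from the separated molecules, rises by 4.7 kcal/mol; both barriers are in electronic energy in the gas phase. With the second of that pair, from B3LYP-D3(BJ)/def2-SVP to ωB97X-D/def2-TZVP//B3LYP-D3(BJ)/def2-SVP the barrier, counted from the separated molecules, rises by 8.9 kcal/mol; both barriers are in electronic energy in the gas phase. One level remains: from B3LYP-D3(BJ)/def2-SVP to ωB97M-V/def2-TZVP//B3LYP-D3(BJ)/def2-SVP the barrier, counted from the separated molecules, rises by 7.0 kcal/mol; both barriers are in electronic energy in the gas phase.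

What, then, are the barriers themselves? The starting value is a barrier of 11.8 kcal/mol at B3LYP-D3(BJ)/def2-SVP in the gas phase, in electronic energy, above the separated molecules. In the same order of levels, the calculation has a barrier of 15.9 kcal/mol at M06-2X/6-31G(d)//B3LYP-D3(BJ)/def2-SVP in the gas phase, in electronic energy, above the separated molecules. Next comes a barrier of 18.8 kcal/mol at M06-2X/6-311+G(d,p)//B3LYP-D3(BJ)/def2-SVP in the gas phase, in electronic energy, above the separated molecules. The following pair opens with a barrier of 16.5 kcal/mol at ωB97X-D/def2-SVP//B3LYP-D3(BJ)/def2-SVP in the gas phase, in electronic energy, above the separated molecules. It closes with a barrier of 20.7 kcal/mol at ωB97X-D/def2-TZVP//B3LYP-D3(BJ)/def2-SVP in the gas phase, in electronic energy, above the separated molecules. The remaining single point yields a barrier of 18.8 kcal/mol at ωB97M-V/def2-TZVP//B3LYP-D3(BJ)/def2-SVP in the gas phase, in electronic energy, above the separated molecules.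

And the two ends of the step, how far apart do they lie at each level? The geometry's own level yields a -69.9 kcal/mol reaction energy at B3LYP-D3(BJ)/def2-SVP in the gas phase, in electronic energy, between the separate, relaxed molecules of the two sides. The single points begin with a -75.1 kcal/mol reaction energy at M06-2X/6-31G(d)//B3LYP-D3(BJ)/def2-SVP in the gas phase, in electronic energy, between the separate, relaxed molecules of the two sides. Next stands a -67.8 kcal/mol reaction energy at M06-2X/6-311+G(d,p)//B3LYP-D3(BJ)/def2-SVP in the gas phase, in electronic energy, between the separate, relaxed molecules of the two sides. After it comes a -75.6 kcal/mol reaction energy at ωB97X-D/def2-SVP//B3LYP-D3(BJ)/def2-SVP in the gas phase, in electronic energy, between the separate, relaxed molecules of the two sides. Then there is a -66.9 kcal/mol reaction energy at ωB97X-D/def2-TZVP//B3LYP-D3(BJ)/def2-SVP in the gas phase, in electronic energy, between the separate, relaxed molecules of the two sides. The series ends with a -68.2 kcal/mol reaction energy at ωB97M-V/def2-TZVP//B3LYP-D3(BJ)/def2-SVP in the gas phase, in electronic energy, between the separate, relaxed molecules of the two sides.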